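Start at the reactant end of the path, where no bond has begun to change, with the whole step in view: `c1cc([C:3](CCC/[CH:2]=[CH:8]/[CH:6]=[CH2:5])=[CH2:4])co1>>c1cc([C@@:3]23CCC[C@@H:2]2[CH:8]=[CH:6][CH2:5][CH2:4]3)co1`. The step drawn here, read from left to right, is an intramolecular Diels-Alder reaction.

The left-hand structure is one open molecule whose only ring is a furan. Reading along it, the furan is joined to C3 through a ring carbon that is not bonded to the oxygen. C3 has a double bond to C4, a methylene end, and C3 also carries a chain of three methylene groups. That chain runs to C2, which is doubly bonded to C8. C8 is singly bonded to C6, and C6 is doubly bonded to C5, another methylene end. The four carbons C2, C8, C6 and C5 are the diene, and C3 and C4 are the alkene that meets it. One molecule carries both, linked by the three-methylene chain. The double bond between C2 and C8 is drawn trans.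

Now the bonds. C5-C4 forms, joining the two methylene ends. C2-C3 forms, joining the two carbons that carry the chain. C5-C6 drops to a single bond, C8-C2 drops to a single bond, and C4-C3 drops to a single bond. C6-C8 rises to a double bond. No bond breaks outright in this step. The atoms C2, C8, C6, C5, C4 and C3 make up a new six-membered ring, with its one double bond between C6 and C8. C2, C3 and the chain make up a five-membered ring, and the two rings share the new bond between C2 and C3.

What sits on the reacting atoms differs from one to the next. C4 and C5 carry hydrogens alone. C6 and C8 each carry one hydrogen. C2 carries one hydrogen and the chain. C3 carries no hydrogen: it has the chain and the furan, and in the product it is a quaternary carbon with four carbon neighbours. The furan stands unchanged in both structures, attached to C3. In the product, C2 and C3 are both drawn with a defined configuration.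

At B3LYP-D3(BJ)/def2-SVP in the gas phase: electronic energies, counted from the minimum at the reactant end of the path; a bond's progress is the share made of its change in Wiberg bond order between the path's two ends. The step has a barrier of 21.2 kcal/mol and a reaction energy of -33.0 kcal/mol. The saddle point has C5-C4 at 2.06 Å (bond order 0.49) and C2-C3 at 2.48 Å (bond order 0.26). 38%: so far, on the mean, the two forming bonds have come at the saddle point; over 166 steps of the class, computed alike, the median is 35%, and the middle eight tenths run from 33% to 38%: this step lies at the upper edge of that span, within a point of its end. These steps split at their median reaction energy, -36.3 kcal/mol: the more downhill half has its saddle points at a median of 34%, the other half at 37%: in this class the bonds have come less far at the saddle points of the more downhill steps; this step is of the less downhill half. Over 87 classes computed alike the classes' saddle points lie at a median of 27% in the most downhill third of the classes, by their median reaction energies (-107.9 kcal/mol to -31.5 kcal/mol), of 39% in the middle third and of 51% in the third at the uphill end (-9.5 kcal/mol to +39.7 kcal/mol); this step's class, at -36.3 kcal/mol, stands in the first third; for related steps textbooks know this direction, the more downhill the earlier the saddle point, as the Hammond postulate. On a next step of this step's class allow for 3 points to either side of the class's median: eight of ten or more of its steps lie within that; less far the more downhill that next step is.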